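`C[C:4](=[CH2:3])[O:5][CH2:6]/[CH:2]=[CH:1]/c1cccc([N+](=O)[O-])c1`

The aryl ring with its meta nitro group sits on C1, at one end of the alkene C1-C2. The other end of that alkene leads to the methylene C6, which is bonded to the ether oxygen O5. On the far side of O5 stands C4, which carries a methyl group and the terminal methylene C3. As drawn: `C[C:4](=[CH2:3])[O:5][CH2:6]/[CH:2]=[CH:1]/c1cccc([N+](=O)[O-])c1>>C[C:4]([CH2:3][C@@H:1](c1cccc([N+](=O)[O-])c1)[CH:2]=[CH2:6])=[O:5]`.

As drawn, from left to right, this step is a Claisen-type [3,3]-sigmatropic rearrangement of an allyl vinyl or allyl aryl ether, sulfide or amine.

Reading the two sides across, C3-C1 forms and O5-C6 breaks. C4-O5 and C6-C2 each rise to a double bond, while C3-C4 and C2-C1 each drop to a single bond. C1 ends up holding the aryl ring, a vinyl group and the chain to the ketone at C4. At the saddle point the reacting atoms form a ring of six atoms, a chair. That saddle point and the minima on both sides were optimised at B3LYP-D3(BJ)/def2-SVP, and every other level is a single point on those geometries.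

How high is the barrier, and how far does the number differ from level to level? What does each level give for the reaction energy? For what comes next, energies are given in electronic energy at B3LYP-D3(BJ)/def2-SVP in the gas phase and a barrier is counted from the reactant at its lowest located minimum, unless something else is named.

Start with the levels that share the basis set of the geometry's own level. With B3LYP-D3(BJ)/def2-SVP as the reference, B3LYP/def2-SVP//B3LYP-D3(BJ)/def2-SVP gives a barrier, counted from the reactant at its lowest located minimum, that is 5.0 kcal/mol higher, in electronic energy in the gas phase. The second of these gives a shift of its own: with B3LYP-D3(BJ)/def2-SVP as the reference, PBE0-D3(BJ)/def2-SVP//B3LYP-D3(BJ)/def2-SVP gives a barrier, counted from the reactant at its lowest located minimum, that is 3.3 kcal/mol higher, in electronic energy in the gas phase. Two levels remain, each with a basis set of its own. On the first of them, with B3LYP-D3(BJ)/def2-SVP as the reference, M06-2X/6-311+G(d,p)//B3LYP-D3(BJ)/def2-SVP gives a barrier, counted from the reactant at its lowest located minimum, that is 5.2 kcal/mol higher, in electronic energy in the gas phase. On the other, with B3LYP-D3(BJ)/def2-SVP as the reference, ωB97X-D/def2-TZVP//B3LYP-D3(BJ)/def2-SVP gives a barrier, counted from the reactant at its lowest located minimum, that is 5.3 kcal/mol higher, in electronic energy in the gas phase.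

Now the barriers themselves, in the same order. The geometry's own level has a 28.1 kcal/mol barrier at B3LYP-D3(BJ)/def2-SVP in the gas phase, in electronic energy, above the reactant at its lowest located minimum. Next comes a 33.1 kcal/mol barrier at B3LYP/def2-SVP//B3LYP-D3(BJ)/def2-SVP in the gas phase, in electronic energy, above the reactant at its lowest located minimum. Then stands a 31.4 kcal/mol barrier at PBE0-D3(BJ)/def2-SVP//B3LYP-D3(BJ)/def2-SVP in the gas phase, in electronic energy, above the reactant at its lowest located minimum. The fourth entry is a 33.3 kcal/mol barrier at M06-2X/6-311+G(d,p)//B3LYP-D3(BJ)/def2-SVP in the gas phase, in electronic energy, above the reactant at its lowest located minimum. The series closes with a 33.4 kcal/mol barrier at ωB97X-D/def2-TZVP//B3LYP-D3(BJ)/def2-SVP in the gas phase, in electronic energy, above the reactant at its lowest located minimum.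

The reaction energies take the same path through the levels. The calculation starts from a reaction energy of -15.0 kcal/mol at B3LYP-D3(BJ)/def2-SVP in the gas phase, in electronic energy, between the reactant and the product, each at its lowest located minimum. Beside it stands a reaction energy of -11.4 kcal/mol at B3LYP/def2-SVP//B3LYP-D3(BJ)/def2-SVP in the gas phase, in electronic energy, between the reactant and the product, each at its lowest located minimum. The next entry is a reaction energy of -16.1 kcal/mol at PBE0-D3(BJ)/def2-SVP//B3LYP-D3(BJ)/def2-SVP in the gas phase, in electronic energy, between the reactant and the product, each at its lowest located minimum. Then comes a reaction energy of -16.5 kcal/mol at M06-2X/6-311+G(d,p)//B3LYP-D3(BJ)/def2-SVP in the gas phase, in electronic energy, between the reactant and the product, each at its lowest located minimum. The series closes with a reaction energy of -17.4 kcal/mol at ωB97X-D/def2-TZVP//B3LYP-D3(BJ)/def2-SVP in the gas phase, in electronic energy, between the reactant and the product, each at its lowest located minimum.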